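How high is the barrier for this ring passage? Start with the drawing, before any energy: `c1(O)c(C(C)(C)C)cc(cc1C(C)(C)C)CS[CH2:8][c:4]1[n:10](-[c:7]2[cH:6]ccc[c:3]2[O:9]C)[c:1]([SH:2])nn1`. The source of the structures and energies is OrbMol v2, which is a neural network potential. The moving part is N10-C7, the bond joining a triazole ring to a benzene ring, and turning about it swings the benzene ring against the triazole. The methylene on the triazole carries a sulfur, and that sulfur leads on through another methylene to a phenol ring with tert-butyl groups beside its hydroxyl. I set that tail aside for now and look at the axis. The motion is the passage of two linked aromatic rings through a common plane. Of the four atoms beside the axis, C4 bears a methylene carbon, C1 bears a sulfur substituent, C6 bears a hydrogen and C3 bears a methoxy group. Going through the plane brings C1 past C6 and C4 past C3. A second flat form, C1 beside C3, was left out.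

The drawing leaves a few things open. How far do the ring planes turn at each point? Which edge gets the tighter contact, the sulfur edge or the methoxy edge? Does the axis bond stretch on the way through? Does the angle at N10 open up? Does the end lie level with the start?

Now the shape. At the start the angle between the two ring planes is about 70°, at the saddle point 4°, at the end about 60°. The torsion angle C1-N10-C7-C3 measures -177° at the saddle. At the transition state, where C1 meets C6, S2···H6 is down to 2.16 Å. On the edge where C4 faces C3, the closest contact at the transition state is H8···O9 at 2.15 Å. At the transition state N10-C7 stands at 1.45 Å; it is 1.42 Å at the start and 1.43 Å at the end. The angle C4-N10-C7 moves from 129° through 133° at the saddle point to 129°. The potential imitates ωB97M-V with def2-TZVPD. Start and end carry one drawing, with every bond kept, and the turn about the axis is what tells them apart. Numbers mean gas-phase electronic energy, counted from the starting form. The saddle point sits behind a 20.2 kcal/mol barrier. The barrier belongs to one initial conformer. The end lies 5.7 kcal/mol above the start, which leaves a barrier of 14.5 kcal/mol for the way back.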